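Which bonds does the step `CC(C)S(=O)(=O)[N:6]=[S@:5](C)[CH2:4][CH3:9]>>[CH2:9]=[CH2:4].CC(C)S(=O)(=O)[NH:6][S:5]C` make and break, and what stands at its reacting atoms? The bond to be made is H9-N6, and the bonds to be broken are H9-C9 and C4-S5. The step drawn here, read from left to right, is a syn elimination of a sulfilimine over five centres, the nitrogen taking the beta hydrogen, giving an alkene and a sulfenamide. The reactant is a sulfilimine whose sulfur, S5, carries a methyl group and an ethyl group and is drawn with a double bond to N6; this sulfur is a stereocentre as drawn. In the ethyl group, C4 is the methylene carbon on S5 and C9 is the methyl carbon, with H9 as one of its three hydrogens. N6 carries an isopropylsulfonyl group, bound through the sulfonyl sulfur. C9-C4 rises to a double bond. One product is ethene, made up of C4 and C9 with two hydrogens on each carbon. The other product is the sulfenamide, in which N6 is bound to the former H9, to S5 and to the sulfonyl sulfur. S5 there has two neighbours, the methyl carbon and N6, and its sulfur-nitrogen bond is drawn single. The energies are electronic, in the gas phase; one set of geometries, optimised at B3LYP-D3(BJ)/def2-SVP, serves both levels; each reaction energy is taken between the separate, relaxed molecules of the two sides. For this step the calculation gives a reaction energy of -4.6 kcal/mol at B3LYP/def2-SVP and of 2.9 kcal/mol at B3LYP-D3(BJ)/def2-SVP: the reaction energy shifts by +7.5 kcal/mol; the two levels give the reaction energy opposite signs. Over 39 counted steps of this class, the same change of level shifts the reaction energy by +6.6 kcal/mol in the median, by +5.8 kcal/mol to +9.8 kcal/mol in eight of ten; this step is among those counted and lies inside that span. For a further step of this class, its reaction energy at B3LYP/def2-SVP plus 6.6 kcal/mol stands for the one at B3LYP-D3(BJ)/def2-SVP, usually to within 3.2 kcal/mol, as far as that span reaches from the median; such a margin covers the move from one level to the other and says nothing of the error left at the second. This step by the rule: -4.6 kcal/mol plus 6.6 kcal/mol comes to 2.0 kcal/mol; the value computed at B3LYP-D3(BJ)/def2-SVP is 2.9 kcal/mol, 0.9 kcal/mol away, inside the margin.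

How often such an estimate holds was counted on some computed cases of the class; for further cases it may hold less often.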